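`Fc1c(F)c(F)c([N:7]=[N+:8]=[N-:9])c(F)c1F.CS(=O)(=O)[C:1](C)=[CH2:4]`

On the azide, N7 carries a pentafluorophenyl ring, N8 stands in the middle and N9 is the bare end; on the alkene, C1 carries a methyl group and a methylsulfonyl group, while C4 is a plain methylene end. The reaction as drawn is `Fc1c(F)c(F)c([N:7]=[N+:8]=[N-:9])c(F)c1F.CS(=O)(=O)[C:1](C)=[CH2:4]>>CS(=O)(=O)[C@:1]1(C)[N:7](c2c(F)c(F)c(F)c(F)c2F)[N:8]=[N:9][CH2:4]1`. As drawn, from left to right, this step is a 1,3-dipolar cycloaddition of an azide to an alkene. Two new bonds, N7-C1 and N9-C4, close a ring of five atoms.

From the structures one would expect the fluorinated ring to lower the azide's occupied orbitals. The forecaster reasoned that this should weaken the match with an electron-poor alkene. The forecaster judged that neither partner would be strongly activated toward the other. The forecaster expected the methyl group on C1 to raise the barrier a little. It also expected the quaternary carbon to erode the driving force slightly. The forecaster reasoned that turning pi bonding into two sigma bonds should be strongly downhill. Lost conjugation between the azide and the fluorinated ring should offset part of that.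

For the numbers that come now, unless something else is named, barriers are counted from the separated molecules and given in electronic energy, in the gas phase, at ωB97M-V/def2-TZVP//B3LYP-D3(BJ)/def2-SVP. The calculation gives a 13.8 kcal/mol barrier at ωB97M-V/def2-TZVP//B3LYP-D3(BJ)/def2-SVP in the gas phase, in electronic energy, above the separated molecules. On the height of the climb, the blind forecast of 19.0 kcal/mol for the barrier in electronic energy above the separated molecules at ωB97M-V/def2-TZVP//B3LYP-D3(BJ)/def2-SVP in the gas phase proved 5.2 kcal/mol too high.

One saddle point can carry several honest numbers, and a chemist has to know which one is on the page. The first stop is a 15.0 kcal/mol barrier at ωB97M-V/def2-TZVP//B3LYP-D3(BJ)/def2-SVP in the gas phase, in electronic energy with zero-point energy, above the separated molecules. Next comes a 14.4 kcal/mol barrier at ωB97M-V/def2-TZVP//B3LYP-D3(BJ)/def2-SVP in the gas phase, in enthalpy, above the separated molecules. The number I plan with is a 29.3 kcal/mol barrier at ωB97M-V/def2-TZVP//B3LYP-D3(BJ)/def2-SVP in the gas phase, in free energy (harmonic, 1 atm), above the separated molecules.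

Grimme's treatment of low modes gives each vibration an entropy between that of a harmonic oscillator and that of a free rotor, the softer the vibration the closer to the rotor, while zero-point energy and enthalpy stay harmonic. That treatment brings a 30.1 kcal/mol barrier at ωB97M-V/def2-TZVP//B3LYP-D3(BJ)/def2-SVP in the gas phase, in free energy (low modes after Grimme, 1 atm), above the separated molecules. A change of standard state then yields a 27.4 kcal/mol barrier at ωB97M-V/def2-TZVP//B3LYP-D3(BJ)/def2-SVP in the gas phase, in free energy (harmonic, 1 M), above the separated molecules. The same change on the Grimme figure yields a 28.2 kcal/mol barrier at ωB97M-V/def2-TZVP//B3LYP-D3(BJ)/def2-SVP in the gas phase, in free energy (low modes after Grimme, 1 M), above the separated molecules.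

The structures can also stay put while the method that scores them changes. On the geometries optimised at B3LYP-D3(BJ)/def2-SVP, the saddle point's and those of the minima on both sides, the barrier in electronic energy above the separated molecules in the gas phase comes to 5.1 kcal/mol at B3LYP-D3(BJ)/def2-SVP, 17.1 kcal/mol at M06-2X/def2-TZVP, 11.9 kcal/mol at PBE0-D3(BJ)/def2-TZVP and 13.8 kcal/mol at ωB97M-V/def2-TZVP. Set against the starting method, going from B3LYP-D3(BJ)/def2-SVP to M06-2X/def2-TZVP//B3LYP-D3(BJ)/def2-SVP, in electronic energy in the gas phase, raises the barrier, counted from the separated molecules, by 12.0 kcal/mol. In the same way, going from B3LYP-D3(BJ)/def2-SVP to PBE0-D3(BJ)/def2-TZVP//B3LYP-D3(BJ)/def2-SVP, in electronic energy in the gas phase, raises the barrier, counted from the separated molecules, by 6.8 kcal/mol.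

That leaves the triazoline ring at the far end of the step. The step ends on a reaction energy of -32.2 kcal/mol at ωB97M-V/def2-TZVP//B3LYP-D3(BJ)/def2-SVP in the gas phase, in electronic energy, between the separate, relaxed molecules of the two sides. The blind forecast of -27.0 kcal/mol for the reaction energy in electronic energy between the separate, relaxed molecules of the two sides at ωB97M-V/def2-TZVP//B3LYP-D3(BJ)/def2-SVP in the gas phase proved 5.2 kcal/mol too high. The path closes with a reaction energy of -17.4 kcal/mol at ωB97M-V/def2-TZVP//B3LYP-D3(BJ)/def2-SVP in the gas phase, in electronic energy, between the minima at the two ends of the path. The geometry's own method reports a reaction energy of -12.0 kcal/mol at B3LYP-D3(BJ)/def2-SVP in the gas phase, in electronic energy, between the minima at the two ends of the path.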